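The bonds to be made and broken carry their labels in the reaction as drawn: `[BH3-:8][NH3+:4].CS(=O)(=O)/[N:2]=[CH:7]/c1ccccc1>>[BH2:8][NH2:4].CS(=O)(=O)[NH:2][CH2:7]c1ccccc1`. As drawn, from left to right, this step is a transfer of two hydrogens from an amine borane to an imine. Two bonds have to form, H4-N2 and H8-C7, and two have to break, H4-N4 and B8-H8. C7-N2 drops to a single bond.

The amine borane has two heavy atoms, boron B8 and nitrogen N4, joined to each other. B8 carries three hydrogens and a formal negative charge; N4 carries three hydrogens and a formal positive charge. Of those six hydrogens, the step moves two: H8 on boron and H4 on nitrogen. The other four stay in place, two on B8 and two on N4.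

The imine has its double bond between N2 and C7. N2 bears a methylsulfonyl group, attached through sulfur, and has no hydrogen as drawn. C7 bears a phenyl ring and one hydrogen. The phenyl ring and the sulfonyl group are drawn the same on both sides of the arrow.

The two hydrogens that travel start on neighbouring atoms, B8 and N4, and end on neighbouring atoms, C7 and N2. H8 passes from boron to carbon, and H4 passes from one nitrogen to the other.

What is new in the sulfonamide product is a hydrogen on N2 and a second hydrogen on C7, which now has four single bonds. In the other product, B8 and N4 are still joined, each with two hydrogens, three bonds as drawn and no formal charge.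

Both barriers are electronic energies in the gas phase, counted from the complex of the two partners, on geometries from B3LYP-D3(BJ)/def2-SVP. A complex of the two molecules lies 15.4 kcal/mol below them at B3LYP-D3(BJ)/def2-SVP, and the saddle point 4.8 kcal/mol below them: counted from the separated molecules the barrier would be negative, so the barriers here count from the complex. The depth of the complex is no sharp number here: in a double-zeta basis close partners borrow each other's basis functions, and that lowers both the complex and the transition state by a few kcal/mol against the separated molecules. This step's barrier is 10.6 kcal/mol at B3LYP-D3(BJ)/def2-SVP and 13.7 kcal/mol at ωB97M-V/def2-TZVP: it moves by +3.1 kcal/mol. Its class, 55 steps computed alike, has a median of +3.9 kcal/mol for that change, with eight of ten from +2.9 kcal/mol to +5.0 kcal/mol: this step lies inside that span. Add the class's median to a barrier at B3LYP-D3(BJ)/def2-SVP: in eight of ten or more of these steps the sum lay within 1.1 kcal/mol of the barrier at ωB97M-V/def2-TZVP; on a next step of the class allow for as much. On this step itself 10.6 kcal/mol with the median added gives 14.5 kcal/mol, 0.8 kcal/mol from the 13.7 kcal/mol at ωB97M-V/def2-TZVP: within that allowance; taken as it is, the barrier at B3LYP-D3(BJ)/def2-SVP misses that at ωB97M-V/def2-TZVP by 3.1 kcal/mol; this step is one of the 55 steps counted.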